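In the diene `[CH2:9]=[CH:8]/[CH:3]=[CH:6]/Br` a bromine atom sits on the terminal carbon C6, while the other terminus, C9, is an unsubstituted methylene end. Between them lie C3 and C8, each bearing one hydrogen atom. In the alkene `[CH2:7]=[C:2](F)C(=O)OC` the carbon C2 carries both a fluorine atom and the methyl ester group, and its neighbour C7 is a plain methylene end. The labelled equation is `Br/[CH:6]=[CH:3]/[CH:8]=[CH2:9].COC(=O)[C:2](F)=[CH2:7]>>COC(=O)[C@@:2]1(F)[CH2:9][CH:8]=[CH:3][C@@H:6](Br)[CH2:7]1`. Reading it from left to right, two bonds form: C9-C2 is a new bond between the free methylene end of the diene and the doubly substituted alkene carbon, and C6-C7 is a new bond between the bromine-bearing carbon and the alkene methylene end. C9-C8, C3-C6 and C2-C7 each drop to a single bond, and C8-C3 rises to a double bond. The product `COC(=O)[C@@:2]1(F)[CH2:9][CH:8]=[CH:3][C@@H:6](Br)[CH2:7]1` is a cyclohexene in which the fluorine-bearing and the bromine-bearing carbons are separated by the methylene group C7. At the saddle point the reacting atoms form a ring of six atoms, with the diene s-cis and the approach endo.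

How high is the barrier of this step, and how far does the answer depend on the level at which the energy is evaluated? The saddle point and the minima on both sides were optimised at B3LYP-D3(BJ)/def2-SVP, and every other level enters as single points on those geometries. As a convention, barriers are counted from the separated molecules; unless something else is named they are given in electronic energy, in the gas phase, at B3LYP-D3(BJ)/def2-SVP. At the geometry's own level the calculation finds a barrier in electronic energy above the separated molecules at B3LYP-D3(BJ)/def2-SVP in the gas phase that comes to 12.1 kcal/mol. The step comes with a -49.6 kcal/mol reaction energy in electronic energy between the separate, relaxed molecules of the two sides at B3LYP-D3(BJ)/def2-SVP in the gas phase.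

What remains when the dispersion term is left out? The answer is a barrier in electronic energy above the separated molecules at B3LYP/def2-SVP//B3LYP-D3(BJ)/def2-SVP in the gas phase that comes to 22.4 kcal/mol. Accordingly, at B3LYP-D3(BJ)/def2-SVP, in electronic energy, the D3(BJ) dispersion term lowers the barrier, counted from the separated molecules, by 10.3 kcal/mol. The reaction energy is then a -38.9 kcal/mol reaction energy in electronic energy between the separate, relaxed molecules of the two sides at B3LYP/def2-SVP//B3LYP-D3(BJ)/def2-SVP in the gas phase.

What does another basis set give with the dispersion term kept? On the same geometries the step has a barrier in electronic energy above the separated molecules at B3LYP-D3(BJ)/6-31G(d)//B3LYP-D3(BJ)/def2-SVP in the gas phase that comes to 12.0 kcal/mol. For the shift, in electronic energy in the gas phase, the change from B3LYP-D3(BJ)/def2-SVP to B3LYP-D3(BJ)/6-31G(d)//B3LYP-D3(BJ)/def2-SVP moves the barrier, counted from the separated molecules, by 0.1 kcal/mol, which counts as about the same.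

Next comes a range-separated level with the original basis set, which returns a barrier in electronic energy above the separated molecules at ωB97X-D/def2-SVP//B3LYP-D3(BJ)/def2-SVP in the gas phase that comes to 16.8 kcal/mol. Here, in electronic energy in the gas phase, the change from B3LYP-D3(BJ)/def2-SVP to ωB97X-D/def2-SVP//B3LYP-D3(BJ)/def2-SVP raises the barrier, counted from the separated molecules, by 4.7 kcal/mol. Its companion number is a -55.0 kcal/mol reaction energy in electronic energy between the separate, relaxed molecules of the two sides at ωB97X-D/def2-SVP//B3LYP-D3(BJ)/def2-SVP in the gas phase.

The remaining level has a barrier in electronic energy above the separated molecules at ωB97M-V/def2-TZVP//B3LYP-D3(BJ)/def2-SVP in the gas phase that comes to 19.0 kcal/mol. It is accompanied by a -50.3 kcal/mol reaction energy in electronic energy between the separate, relaxed molecules of the two sides at ωB97M-V/def2-TZVP//B3LYP-D3(BJ)/def2-SVP in the gas phase. Against the geometry's own level, in electronic energy in the gas phase, the change from B3LYP-D3(BJ)/def2-SVP to ωB97M-V/def2-TZVP//B3LYP-D3(BJ)/def2-SVP raises the barrier, counted from the separated molecules, by 6.9 kcal/mol.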